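`CC[N+:5](=[CH2:6])[O-:7].C[C:4](CO)=[CH2:9]>>CC[N:5]1[CH2:6][C@@:4](C)(CO)[CH2:9][O:7]1`

`CC[N+:5](=[CH2:6])[O-:7].C[C:4](C(F)(F)F)=[CH2:9]>>CC[N:5]1[CH2:6][C@:4](C)(C(F)(F)F)[CH2:9][O:7]1`

The two reactions drawn here belong to one class: read from left to right, each is a 1,3-dipolar cycloaddition of a nitrone to an alkene.

What stays the same in the hydroxymethyl member and the trifluoromethyl member is the nitrone and the way it joins the alkene. The nitrone carries an ethyl group on N5, which bears the formal positive charge; N5 is double-bonded to the methylene carbon C6 and singly bonded to O7, which bears the formal negative charge. The partner in each reaction is an alkene with a terminal methylene carbon, C9, double-bonded to C4, and C4 also carries a methyl group. In both reactions two bonds form: C6-C4 and O7-C9. C6-N5 drops to a single bond, C4-C9 drops to a single bond, and no atom leaves either molecule. The one group that is changed stands directly on C4: the hydroxymethyl member has a hydroxymethyl group there, the trifluoromethyl member a trifluoromethyl group. C4 is itself a reacting atom, the one that gains the new bond to C6. Each product is a saturated five-membered ring of N5, C6, C4, C9 and O7, an isoxazolidine, with the ethyl group on N5 and with the methyl group and the changed group both on C4.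

No lower barrier is named where the two lie within 1.0 kcal/mol; the energies in both media rest on the geometries optimised in the gas phase; the barriers are given in electronic energy, all of them at B3LYP-D3(BJ)/def2-SVP; either member's barrier starts from the separated molecules. The members are compared by their endo transition states, and the exo ones are left out. Endo and exo go by the alkene's methyl group here, and not by the group that is varied.

The hydroxymethyl member comes to a barrier of 9.9 kcal/mol in the gas phase, the trifluoromethyl member to one of 6.4 kcal/mol; between the two lies a gap of 3.5 kcal/mol, the trifluoromethyl member being the lower.

For the hydroxymethyl member the barrier in a conductor-like polarizable continuum model of toluene is 11.7 kcal/mol, for the trifluoromethyl member it is 7.8 kcal/mol; the trifluoromethyl member's is the lower by 3.9 kcal/mol.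

The change from the gas phase to the conductor-like model of toluene moves the hydroxymethyl member's barrier by +1.8 kcal/mol and the trifluoromethyl member's by +1.4 kcal/mol; the gap, the trifluoromethyl member's barrier less the hydroxymethyl member's, goes from -3.5 kcal/mol to -3.9 kcal/mol: a move of 0.4 kcal/mol.

With 348 pairs of 443 reactions of this class counted, the sizes of the moves have these medians: 1.7 kcal/mol for a barrier, 0.3 kcal/mol for a gap; for eight of ten gaps the move is 0.5 kcal/mol or less; where the gap is called in the gas phase, in 252 pairs, the order holds in the conductor-like model of toluene in 236, turns in none and is too close to call in 16; this pair is one of those counted.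

With a further pair of the class in view, carry the gap over from the gas phase to the conductor-like model of toluene unchanged and allow 0.5 kcal/mol, which covers eight cases of ten; against a gap's 0.3 kcal/mol, a barrier's own median move is 1.7 kcal/mol: twice as much or more; what is counted is what the change of medium does to a pair's gap, not the error of the continuum model.

Worked on this pair: a move of 0.4 kcal/mol, within the allowance of 0.5 kcal/mol; the pair's order holds: the trifluoromethyl member has the lower barrier in the gas phase and in the conductor-like model of toluene.

How often such an estimate holds was counted on some computed cases of the class; for further cases it may hold less often.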